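The bonds that have to be made in `CC(=O)[N-:8][N+:2](C)=[CH2:5].CCOC(=O)[C:7]#[CH:1]>>CCOC(=O)[C:7]1=[CH:1][CH2:5][N:2](C)[N:8]1C(C)=O` are C5-C1 and N8-C7, and no bond has to be broken outright. As drawn, from left to right, this step is a 1,3-dipolar cycloaddition of an azomethine imine to an alkyne. The azomethine imine is built on a chain of three atoms, N8, N2 and C5. N8 carries the formal negative charge and an acetyl group, N2 carries the formal positive charge and a methyl group, and C5 is a methylene end joined to N2 by a double bond. The alkyne is ethyl propiolate: C1 is its terminal carbon and bears one hydrogen, and C7 bears the ethyl ester group. C5-N2 drops to a single bond. C1-C7 goes from a triple to a double bond. In the product N8 and N2 are both neutral, each with three single bonds. That product is a five-membered ring of C7, C1, C5, N2 and N8, in which C7 carries the ester group and stands next to the acetyl-bearing N8, while the methylene carbon C5 stands between C1 and the methyl-bearing N2. Every barrier is taken from the separated molecules; one level serves throughout, B3LYP-D3(BJ)/def2-SVP, and the energies are electronic; every structure stays as optimised in the gas phase; a solvent model changes the energy alone. In the gas phase this step's barrier is 2.2 kcal/mol; in a conductor-like polarizable continuum model of toluene it is 3.3 kcal/mol; that makes a shift of +1.1 kcal/mol. In the class as counted, 187 steps, the median shift of the barrier is +1.7 kcal/mol; eight of ten lie between +1.0 kcal/mol and +3.0 kcal/mol; this step, itself counted, lies within that span. When a further step of the class is taken up, to get the barrier in the conductor-like model of toluene, add 1.7 kcal/mol to the one in the gas phase, plus or minus 1.3 kcal/mol (so far does the span reach from its median); the margin is as wide as the shift scatters in the class and says nothing of a model's accuracy; the margin of this class is larger than half of its median shift (1.3 kcal/mol against 1.7 kcal/mol): in eight of ten counted steps the barrier shifts the same way, by +1.0 kcal/mol at one end and +3.0 kcal/mol at the other. For the step at hand, 2.2 kcal/mol plus 1.7 kcal/mol gives 3.9 kcal/mol, while the conductor-like model of toluene gives 3.3 kcal/mol, a distance of 0.6 kcal/mol, inside the margin; had nothing been added, 1.1 kcal/mol would lie between the two.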